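A: Here is the step: `CC(C)(C)/[CH:1]=[CH:2]/[CH:6]=[CH:7]\[CH:5]=[C:3]=O>>CC(C)(C)[C@@H:1]1[CH:2]=[CH:6][CH:7]=[CH:5][C:3]1=O`. The tert-butyl group stands on C1, at one end of the chain, and the oxygen stands on C3, at the other end. The chain runs C1, C2, C6, C7, C5, C3.

B: What stands next to those two ends?

A: C2 is the neighbour of C1 and C5 is the neighbour of C3, and each of them carries one hydrogen. C3 carries none. C1 keeps its tert-butyl group and C3 keeps its oxygen in the product, which has a six-membered ring.

B: As drawn, from left to right, this step is a six-electron ring closure of a dienylketene to a cyclohexa-2,4-dienone.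

A: The new bond is C3-C1. C5-C7 rises to a double bond, and so does C6-C2. C3-C5, C7-C6 and C2-C1 each drop to a single bond.

B: How high is the barrier for that reorganisation, and how far does the number differ from level to level? Where were the structures found?

A: The saddle point and the minima on both sides were optimised at B3LYP-D3(BJ)/def2-SVP, in the gas phase. Every other level is a single point on those geometries.

B: Then fix the convention for the energies.

A: For everything that comes, barriers are counted from the reactant at its lowest located minimum; unless something else is named they are given in electronic energy, in the gas phase, at B3LYP-D3(BJ)/def2-SVP.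

B: Take the other levels one at a time, shifts before barriers. What is the first shift?

A: In electronic energy in the gas phase, the change from B3LYP-D3(BJ)/def2-SVP to B3LYP/6-31G(d)//B3LYP-D3(BJ)/def2-SVP raises the barrier, counted from the reactant at its lowest located minimum, by 2.8 kcal/mol.

B: What does the dispersion term do by itself?

A: At B3LYP-D3(BJ)/def2-SVP, in electronic energy, the D3(BJ) dispersion term lowers the barrier, counted from the reactant at its lowest located minimum, by 3.4 kcal/mol.

B: Now a change of basis set with the dispersion term kept.

A: In electronic energy in the gas phase, the change from B3LYP-D3(BJ)/def2-SVP to B3LYP-D3(BJ)/def2-TZVP//B3LYP-D3(BJ)/def2-SVP raises the barrier, counted from the reactant at its lowest located minimum, by 1.7 kcal/mol.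

B: And the two levels built on other functionals?

A: In electronic energy in the gas phase, the change from B3LYP-D3(BJ)/def2-SVP to PBE0-D3(BJ)/def2-TZVP//B3LYP-D3(BJ)/def2-SVP moves the barrier, counted from the reactant at its lowest located minimum, by 0.8 kcal/mol, which counts as about the same. The last shift is this one: in electronic energy in the gas phase, the change from B3LYP-D3(BJ)/def2-SVP to ωB97X-D/6-311+G(d,p)//B3LYP-D3(BJ)/def2-SVP raises the barrier, counted from the reactant at its lowest located minimum, by 3.4 kcal/mol.

B: What are the barriers themselves?

A: With the saddle point and the minima on both sides kept as optimised at B3LYP-D3(BJ)/def2-SVP, the barrier in electronic energy above the reactant at its lowest located minimum in the gas phase comes to 10.8 kcal/mol at B3LYP-D3(BJ)/def2-SVP, 13.6 kcal/mol at B3LYP/6-31G(d), 14.1 kcal/mol at B3LYP/def2-SVP, 12.5 kcal/mol at B3LYP-D3(BJ)/def2-TZVP, 11.6 kcal/mol at PBE0-D3(BJ)/def2-TZVP and 14.1 kcal/mol at ωB97X-D/6-311+G(d,p).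

B: Now the two ends of the step. What separates the open chain from the ring?

A: The calculation assigns the step a reaction energy in electronic energy between the separate, relaxed molecules of the two sides at B3LYP-D3(BJ)/def2-SVP in the gas phase that comes to -23.2 kcal/mol. Next comes a reaction energy in electronic energy between the separate, relaxed molecules of the two sides at B3LYP/6-31G(d)//B3LYP-D3(BJ)/def2-SVP in the gas phase that comes to -20.3 kcal/mol. Then there is a reaction energy in electronic energy between the separate, relaxed molecules of the two sides at B3LYP/def2-SVP//B3LYP-D3(BJ)/def2-SVP in the gas phase that comes to -18.7 kcal/mol. The single points go on with a reaction energy in electronic energy between the separate, relaxed molecules of the two sides at B3LYP-D3(BJ)/def2-TZVP//B3LYP-D3(BJ)/def2-SVP in the gas phase that comes to -19.8 kcal/mol. After that stands a reaction energy in electronic energy between the separate, relaxed molecules of the two sides at PBE0-D3(BJ)/def2-TZVP//B3LYP-D3(BJ)/def2-SVP in the gas phase that comes to -24.0 kcal/mol. The list closes with a reaction energy in electronic energy between the separate, relaxed molecules of the two sides at ωB97X-D/6-311+G(d,p)//B3LYP-D3(BJ)/def2-SVP in the gas phase that comes to -24.9 kcal/mol.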